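`CC(=O)c1ccc([C@:2]2(C)[CH2:6][C:5](=O)[O:3]2)cc1`

Bonds to keep track of in this step: C6-C2, O3-C5, C6-C5 and C2-O3, all in `CC(=O)c1ccc([C@:2]2(C)[CH2:6][C:5](=O)[O:3]2)cc1>>CC(=O)c1ccc([C:2](C)=[O:3])cc1.O=[C:5]=[CH2:6]`.

The step drawn here, read from left to right, is a [2+2] cycloreversion of a beta-lactone to a ketene and a carbonyl compound.

Reactant first. The beta-lactone ring has four atoms, running C2, C6, C5, O3 and back to C2. C5 is the lactone carbonyl carbon: it holds a doubly bonded oxygen with no label, and its two ring neighbours are C6 and O3. C6 is a methylene group between C2 and C5, with two hydrogens on it. C2 is a quaternary stereocentre: it bears a methyl group and a benzene ring, and its two ring neighbours are C6 and O3. That benzene ring has an acetyl group para to C2. Neither the ring carbons nor that acetyl group carry labels, and both are drawn the same on the two sides of the arrow.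

Now the changes. Two bonds break: C6-C2, the carbon-carbon bond of the ring, and O3-C5, the carbon-oxygen bond to the carbonyl carbon. These are opposite edges of the ring, so it comes apart into two fragments, C2 with O3 and C5 with C6. No hydrogen changes its atom. One molecule goes in and two come out.

C2-O3 rises to a double bond, which gives `CC(=O)c1ccc([C:2](C)=[O:3])cc1`, a benzene ring with two acetyl groups para to each other; C2 is a stereocentre no longer. C6-C5 rises to a double bond, which gives the ketene `[CH2:6]=[C:5]=O`, with the unlabelled oxygen on C5 and two hydrogens on C6.

Counted from the reactant at its lowest located minimum: electronic energies, gas phase, geometries from B3LYP-D3(BJ)/def2-SVP throughout.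

Between B3LYP-D3(BJ)/def2-SVP and ωB97M-V/def2-TZVP this step's barrier moves by +7.1 kcal/mol: from 47.4 kcal/mol to 54.5 kcal/mol.

That move has a median of +5.4 kcal/mol in its class (161 steps computed alike) and runs from +3.5 kcal/mol to +7.9 kcal/mol in eight of ten: this step lies inside that span.

Add the class's median to a barrier at B3LYP-D3(BJ)/def2-SVP: in eight of ten or more of these steps the sum lay within 2.5 kcal/mol of the barrier at ωB97M-V/def2-TZVP; on a next step of the class allow for as much.

On this step itself 47.4 kcal/mol with the median added gives 52.8 kcal/mol, 1.7 kcal/mol from the 54.5 kcal/mol at ωB97M-V/def2-TZVP: within that allowance.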